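The two reactants are `C[CH:3]=O` and `C/[CH:5]=[CH:9]\N`. In the aldehyde, C3 carries a methyl group, the carbonyl oxygen and the hydrogen H3. In the alkene, C9 carries the amino group and C5 carries a methyl group, and the two carbons are drawn with a double bond between them.

Which bonds have to change to give `C[C:3](=O)[CH:9](N)[CH2:5]C`? C3-H3 breaks. C3-C9 forms, so the acetyl carbon now sits on the carbon that bears the amino group. H3-C5 forms, which turns the methyl-bearing alkene carbon into a methylene group. C9-C5 drops to a single bond. The carbonyl group is drawn the same on both sides.

What shape does that impose on the saddle point? C3, H3, C5 and C9 are the reacting atoms, and they form a ring of four atoms. The hydrogen is held between two carbons while a carbon-carbon bond closes across the ring.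

How long are the three bonds there? The geometry at the saddle point shows H3-C5 at 1.63 Å and C3-C9 at 1.72 Å and C3-H3 at 1.23 Å at the transition state.

How far has each bond come? A word on measures is needed: by bond order is meant the Wiberg bond order in the IAO basis, by charge the IAO charge, at B3LYP-D3(BJ)/def2-SVP on the data set's geometries. For the carbon-carbon bond the calculation gives a C3-C9 bond order of 0.67 at the transition state, and C3-C9 has made 71% of its change in bond order. For the two bonds to hydrogen, C3-H3 has made 31% of its change in bond order, and H3-C5 has made 26% of its change in bond order.

Which of the two new bonds stands further along? By the calculation, C3-C9 is further along than H3-C5 at the transition state. The same question can be put for the new carbon-carbon bond and the breaking bond, and C3-C9 is further along than C3-H3 at the transition state.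

What has become of the former double bond? The calculation gives a C9-C5 bond order of 1.10 at the transition state.

Does the saddle point look like either side? Across the ring, on average the three forming and breaking bonds stand at 43% of their change in bond order, and the transition state is central.

How evenly do the bonds share the change? The calculation gives a synchronicity of 0.67 at the transition state.

Now the energies, which need a convention: barriers are counted from the separate reactants, each as the data set optimised it on its own; unless something else is named they are given in electronic energy, in the gas phase, at B3LYP-D3/TZVP. The energies are the RGD1 data set's own, at B3LYP-D3/TZVP; the set assigned the saddle point to this reaction with a trained classifier and reports no path followed from it at a DFT level; bond orders and charges are ours, at B3LYP-D3(BJ)/def2-SVP on the data set's geometries.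

How high is the climb into this ring of four atoms? The calculation gives a barrier of 49.1 kcal/mol in electronic energy at B3LYP-D3/TZVP in the gas phase (above the separate reactants, each as the data set optimised it on its own).

How do the two sides compare? The calculation gives a reaction energy of -22.6 kcal/mol in electronic energy at B3LYP-D3/TZVP in the gas phase (between the molecules of the two sides, each as the data set optimised it on its own).

And the way back, from the amino ketone to aldehyde and alkene? For that direction the calculation gives a reverse barrier of 71.7 kcal/mol in electronic energy at B3LYP-D3/TZVP in the gas phase (above the product as the data set optimised it on its own).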